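In `c1ccc([C@H:7]([O:4][CH:2]=[CH2:9])[CH:5]=[CH2:8])nc1` the carbon C7 carries three groups besides its hydrogen: a pyridyl ring attached next to the ring nitrogen, the vinyl group made of C5 and C8, and the oxygen O4, which in turn bears the vinyl group made of C2 and C9. The chain from C9 through C2, O4, C7 and C5 to C8 therefore has six atoms with a double bond at each end. On the way to `c1ccc(/[CH:7]=[CH:5]\[CH2:8][CH2:9][CH:2]=[O:4])nc1` the bond C9-C8 forms and O4-C7 breaks. C2-O4 rises to a double bond, giving an aldehyde, and C7-C5 rises to a double bond next to the pyridine ring. C9-C2 drops to a single bond, and C5-C8 drops to a single bond. At the transition state the reacting atoms form a ring of six atoms in a chair shape.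

The forecaster reasoned that the pyridyl group on C7 should stabilise the carbon that loses its oxygen. It thought that the conjugation growing between ring and new alkene would help as well, so the barrier was expected to lie below that of an unsubstituted allyl vinyl ether. For the reaction energy the forecaster argued that the gain of a carbonyl group and the conjugated alkene should give a strong drive toward the product. The cis geometry of the new alkene was expected to take a small part of that drive away.

For the numbers, energies are given in electronic energy at ωB97M-V/def2-TZVP//B3LYP-D3(BJ)/def2-SVP in the gas phase, unless something else is named, and a barrier is counted from the reactant at its lowest located minimum. The calculation gives a 32.8 kcal/mol barrier in electronic energy above the reactant at its lowest located minimum at ωB97M-V/def2-TZVP//B3LYP-D3(BJ)/def2-SVP in the gas phase. On the height of the saddle point, the blind forecast of 25.0 kcal/mol for the barrier in electronic energy above the reactant at its lowest located minimum at ωB97M-V/def2-TZVP//B3LYP-D3(BJ)/def2-SVP in the gas phase was 7.8 kcal/mol too low. The blind forecast of -22.0 kcal/mol for the reaction energy in electronic energy between the separate, relaxed molecules of the two sides at ωB97M-V/def2-TZVP//B3LYP-D3(BJ)/def2-SVP in the gas phase was 3.4 kcal/mol too low.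

A second starting point exists for the same saddle point. The path that leads back from it ends in a minimum of its own, and there stands a 27.9 kcal/mol barrier in electronic energy above the minimum at the reactant end of the path at ωB97M-V/def2-TZVP//B3LYP-D3(BJ)/def2-SVP in the gas phase.

The kind of energy can be varied too. As a start, going from electronic energy to electronic energy with zero-point energy at B3LYP-D3(BJ)/def2-SVP in the gas phase lowers the barrier, counted from the reactant at its lowest located minimum, by 1.1 kcal/mol. With thermal terms, going from electronic energy to enthalpy at B3LYP-D3(BJ)/def2-SVP in the gas phase lowers the barrier, counted from the reactant at its lowest located minimum, by 1.6 kcal/mol. The free energy of activation is the difference in free energy between the transition state and the reactant, made up of the enthalpy difference and the temperature-weighted entropy difference. For this step, going from electronic energy to free energy (harmonic, 1 atm) at B3LYP-D3(BJ)/def2-SVP in the gas phase moves the barrier, counted from the reactant at its lowest located minimum, by 0.0 kcal/mol, which counts as about the same. With the other treatment of the low modes the result is a 32.4 kcal/mol barrier in free energy (low modes after Grimme, 1 atm) above the reactant at its lowest located minimum at ωB97M-V/def2-TZVP//B3LYP-D3(BJ)/def2-SVP in the gas phase. Changing the standard state leaves a 32.8 kcal/mol barrier in free energy (harmonic, 1 M) above the reactant at its lowest located minimum at ωB97M-V/def2-TZVP//B3LYP-D3(BJ)/def2-SVP in the gas phase.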